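What does it take to turn the charged structure on the left of this step into the neutral one on the right?

The step is drawn as `C[C:3]([CH3:6])=[CH:4][CH-:8][N+:5]#[C:2]c1cc(F)cc(F)c1>>C[C:3](=[CH2:6])/[CH:4]=[CH:8]\[N:5]=[CH:2]\c1cc(F)cc(F)c1`.

The step drawn here, read from left to right, is a [1,6] shift of hydrogen from a methyl group, cis to the dipole on the far carbon of the vinyl group, to the nitrile carbon of a C-vinyl nitrile ylide, giving a 2-azatriene.

Which atoms are involved? On the left, C3 carries two methyl groups, and the carbon of one of them is C6, which bears H6. C3 is double-bonded to C4. C4 is joined to C8, which holds the formal negative charge, and C8 is joined to N5, which holds the formal positive charge. N5 is triple-bonded to C2, and C2 carries a phenyl ring with two fluorine atoms. On the right both formal charges are gone and the former H6 sits on C2.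

Which bonds have to change? H6-C6 breaks and H6-C2 forms. Along the chain, C6-C3 rises to a double bond, C3-C4 drops to a single bond, C4-C8 rises to a double bond, and N5-C2 drops to a double bond.

Where is H6 at the saddle point? This structure has a single imaginary frequency of 1084i cm-1. Of the bond that H6 leaves, the calculation has H6-C6 measuring 1.11 Å at the reactant end of the path and H6-C6 measuring 1.30 Å at the transition state. Of the bond that receives it, the optimised structures have H6-C2 measuring 1.44 Å and H6-C2 measuring 1.10 Å at the product end of the path.

How far has each of these two bonds come? By bond order is meant the Wiberg bond order in the IAO basis, by charge the IAO charge, at B3LYP-D3(BJ)/def2-SVP. H6-C6 stands at 42% of its change in bond order at the transition state, and H6-C2 stands at 41% of its change in bond order. H6-C6 and H6-C2 are about equally far along at the transition state.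

And the chain between them? Around C3, the saddle point carries a C6-C3 bond order of 1.23 at the transition state and a C3-C4 bond order of 1.53. Towards the nitrogen, it carries a C4-C8 bond order of 1.29 and a C8-N5 bond order of 1.44.

What charge does H6 carry across? The computed values are 0.14 e on H6 at the reactant end of the path and 0.13 e on H6 at the transition state. The carbon it leaves has -0.40 e on C6 at the reactant end of the path and -0.36 e on C6 at the transition state, and the carbon it reaches has -0.06 e on C2 at the reactant end of the path and 0.01 e on C2 at the transition state.

Where between the two ends does the saddle point lie? This is a central transition state, and the path has a single stage.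

How high is the climb? Unless something else is named, barriers are counted from the reactant at its lowest located minimum and given in free energy (low modes after Grimme, 1 M), in the gas phase, at ωB97M-V/def2-TZVP//B3LYP-D3(BJ)/def2-SVP. The step has a barrier that comes to 14.4 kcal/mol above the reactant at its lowest located minimum, in free energy (low modes after Grimme, 1 M) at ωB97M-V/def2-TZVP//B3LYP-D3(BJ)/def2-SVP in the gas phase.

Where does the step end? The neutral structure on the right stands at a -25.6 kcal/mol reaction energy between the reactant and the product, each at its lowest located minimum, in free energy (low modes after Grimme, 1 M) at ωB97M-V/def2-TZVP//B3LYP-D3(BJ)/def2-SVP in the gas phase.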